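Student: In `C/[CH:5]=[CH:4]/[CH2:6][SiH2:3]c1ncco1>>C[C@H:5]([CH:4]=[CH2:6])[SiH2:3]c1ncco1`, how far along its path does the saddle point lie, and does this step go with the others of its class?

Tutor: Start with the bonds that have to be made and broken: Si3-C5 is the new bond, and Si3-C6 breaks. As drawn, from left to right, this step is a 1,3-silyl shift of an allylsilane. Now look along the carbon chain, where two further bonds change. C4-C5 drops to a single bond, and C6-C4 rises to a double bond.

Next, read the left-hand structure atom by atom. C6 is a methylene carbon, bonded to Si3 and to C4. C4 carries one hydrogen and is joined to C5 by the double bond. C5 carries one hydrogen and a methyl group. Si3 carries two hydrogens and a heterocyclic group. That group is a five-membered ring with one nitrogen and one oxygen, and the ring carbon between those two heteroatoms is the one bonded to silicon.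

Then read the right-hand structure the same way. C6 is now a terminal methylene group, joined to C4 by the double bond, and it has no bond to silicon. C5 now bears four different groups: its hydrogen, its methyl group, Si3 and the vinyl unit made of C4 and C6. The reactant has no stereocentre, whereas the product is drawn with one definite configuration at C5.

Some things stay the same on both sides. The methyl group, the two hydrogens on Si3 and the heterocyclic ring are all drawn unchanged, and neither structure has a formal charge. Both structures contain the same atoms, so no atom enters or leaves, and the step is an isomerisation.

So silicon passes from one end of the three-carbon unit to the other. On the left it sits on a methylene end, and on the right it sits on the end that bears the methyl group. C4, in the middle of that unit, is bonded to silicon in neither structure.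

Counted from the minimum at the reactant end of the path, the energies are electronic, at B3LYP-D3(BJ)/def2-SVP in the gas phase; how far a bond has come is measured by the share made of its change in Wiberg bond order from end to end of the path. The barrier comes to 48.7 kcal/mol, the reaction energy to +3.3 kcal/mol. The saddle point in numbers: Si3-C5 2.26 Å (bond order 0.30) and Si3-C6 2.27 Å (bond order 0.29). The 146 steps of its class, computed alike, have a median of 51% for how far the two forming and breaking bonds have come at the saddle point, and eight of ten lie between 49% and 53%; here it is 51% on the mean: this step lies inside that span. Halved at the median of their reaction energies, +4.1 kcal/mol, these steps show a median of 51% at the saddle points of the less uphill half and of 52% in the other half: within a point of each other: in this class the two halves do not part; this step is of the less uphill half. Its class beside two others computed alike, in the order of their median reaction energies; each gives that median and the median of how far the bonds have come at the saddle points: 104 steps of the kind a 1,5-electrocyclisation of an N-vinyl nitrile imine: -39.9 kcal/mol, 26%; 97 steps of the kind a ring closure of an N-acyl nitrile imine to a 1,3,4-oxadiazole: -31.8 kcal/mol, 16%; this step's own class, 146 steps: +4.1 kcal/mol, 51%. Over the steps of this step's class the bond in Si3-C5's place is the further along at the saddle point in 0 of every 100, the one in Si3-C6's place in 99; in 1 the two are level or no call can be made; in this step Si3-C6 is the further along. On a next step of this step's class allow for 2 points to either side of the class's median: eight of ten or more of its steps lie within that. At the more reliable ωB97M-V/def2-TZVP the median reaction energy for the 1,5-electrocyclisation of an N-vinyl nitrile imine would be about -51 kcal/mol in place of -39.9 kcal/mol. At ωB97M-V/def2-TZVP the median reaction energy for the ring closure of an N-acyl nitrile imine to a 1,3,4-oxadiazole would be about -41 kcal/mol in place of -31.8 kcal/mol.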